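The forecaster thought of the allyl group on sulfur at first sight. I write the step down as drawn: `Nc1n[nH]c2nc(-c3ccccc3)cc([S@:6]([CH2:5][CH:4]=[CH2:8])=[O:3])c12>>c1(c2c([nH]nc2N)nc(c1)-c1ccccc1)[S:6][O:3][CH2:8][CH:4]=[CH2:5]`. In kind, the step is a [2,3]-sigmatropic shift of an allyl sulfoxide.

I read the drawing myself. In the reactant, S6 carries O3, C5 and a carbon of the fused ring system. C5 is joined to C4, and C4 is doubly bonded to C8. The fused ring system also bears a phenyl group and an amino group. In the product, S6 and O3 remain bonded, O3 is joined to C8, and the double bond lies between C4 and C5. So C8-O3 forms and C5-S6 breaks. S6-O3 becomes a single bond, C4-C5 becomes a double bond, and C8-C4 falls to a single bond. I commit to those changes and move on.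

Now the forecaster's reasoning, one point at a time. The forecaster reasoned that the cost of the weak carbon-sulfur bond would be paid as the new carbon-oxygen bond formed. The forecaster reasoned that the electron-poor fused ring could accept electron density developing at sulfur. That should lower the barrier a little. The forecaster argued that the amino group could make a weak contact with O3. That contact should stabilise the reactant. The forecaster reasoned that the contact would be partly lost at the saddle point. In the gas phase that loss should matter. The forecaster concluded that the barrier should sit slightly above that of a simple aryl allyl sulfoxide.

Geometry next. The forecaster expected C5-S6 to stretch into a long bond at the transition state. The forecaster expected C8-O3 to be short of complete but clearly engaged.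

Now I turn to the calculation. Both energies and geometries were computed with OrbMol v2, which is a neural network potential. I fix the setting: gas-phase electronic energy, with barriers measured from the starting minimum.

How high is the step? The computation finds a 24.6 kcal/mol barrier. The blind forecast of 22.0 kcal/mol for the barrier proved 2.6 kcal/mol too low. Next comes a -0.6 kcal/mol reaction energy, from start to end of the path. One initial conformer lies behind the barrier.

Now the bonds. GFN2-xTB yielded the bond orders, of Wiberg's kind. At the transition state I read a bond order of 1.58 for S6-O3 in the transition structure, a bond order of 1.49 for C4-C5 and a bond order of 1.46 for C8-C4. The two remaining bonds on my list carry a bond order of 0.32 for C8-O3 and a bond order of 0.37 for C5-S6.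

Then the distances. The optimised product has C8-O3 of length 1.45 Å in the path's last minimum. The saddle point has C8-O3 of length 2.02 Å in the transition state. The guess of 2.05 Å for C8-O3 came out 0.03 Å too long. The reactant has C5-S6 measuring 1.84 Å at the start of the path. The saddle point has C5-S6 measuring 2.42 Å in the transition state. The guess of 2.35 Å for C5-S6 ended up 0.07 Å too short. The potential stands in for ωB97M-V/def2-TZVPD. To agree with DFT on steps of this kind, the energy of the saddle point was lowered by three tenths of a kcal/mol. A hydrogen bond that is not drawn joins a hydrogen on nitrogen to O3 at the start and at the transition state. The sign of the gas-phase reaction energy is no guide to solution, where an allylic sulfoxide is as a rule favoured over its sulfenate, though less so with an electron-poor ring on sulfur.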